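What the forecaster could see: the structures of the substrate and the methyl radical, the bond that forms, the setting of the calculation and what was asked. What it could not see: any number from that calculation. Here is the same view, drawn out: `c1cc(ccc1/C=N/Nc1nsc(n1)N[c:3]1ccc([cH:4][cH:8]1)Br)C.[CH3:6]>>N(c1nc(N/N=C/c2ccc(cc2)C)ns1)[C:3]1[C@H:8]([CH3:6])[CH:4]=C(Br)C=C1`

The change drawn is an attack of a small carbon radical at a carbon of a six-membered aromatic ring.

Reading the drawing: the substrate has a six-membered ring with a bromine on one carbon and an amino nitrogen on C3, and that nitrogen links the ring to a thiadiazole. C8 is bonded to C3 and to C4, and it carries a hydrogen. The bromine-bearing carbon is bonded to C4. The methyl carbon is C6. In the drawn product C8-C6 is the new bond, while C3-C8 and C8-C4 drop to single bonds.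

The forecaster reasoned from methyl addition to a plain benzene ring and expected the substituents to shift that barrier only slightly. It reasoned that the nitrogen lone pair on C3 should stabilise the developing radical through delocalisation. It mistakenly thought the bromine could add a little further delocalisation, but the bromine sits meta to C8, on a carbon that the radical does not reach by resonance. The forecaster argued that the thiadiazole ring should pull density from the amino nitrogen, and that this should suit the mildly nucleophilic methyl radical. It judged that contact between the methyl and the amino bridge should cost only a small penalty. It also expected some dispersion attraction between the large substrate and the radical to lower the barrier. The forecaster concluded that the barrier should sit slightly below that of benzene. It expected a fairly early transition state, and it reasoned that the forming bond should be long, as in other early radical additions.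

Now the calculation. Gas-phase electronic energy is meant, measured from the separated molecules. The energies and structures were taken from OrbMol v2, a neural network potential.

The calculation arrives at a barrier that comes to 7.8 kcal/mol. The blind forecast of 7.0 kcal/mol for the barrier proved 0.8 kcal/mol too low. Next comes a reaction energy that comes to -18.3 kcal/mol between the isolated, relaxed molecules of the two sides. One initial conformer underlies the barrier.

Now the ring bonds at C8. The ring shows a C3-C8 separation of 1.39 Å at the path's start and C8-C4 at 1.38 Å at the start of the path. Then come C3-C8 at 1.42 Å at the saddle and C8-C4 at 1.41 Å in the transition structure. The drawn single bonds appear as C3-C8 at 1.50 Å in the path's last minimum and C8-C4 at 1.50 Å at the product end, beside a C8-C6 length of 1.55 Å at the product end of the path.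

Last note, the forming bond itself: the computed structure has C8-C6 measuring 2.19 Å in the transition structure. The guess of 2.29 Å for C8-C6 lay 0.10 Å too long. The potential was trained to match ωB97M-V in def2-TZVPD. The energy of the separated reactants was raised by four tenths of a kcal/mol, to agree with DFT on like steps.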